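What changes at the barrier when ethyl azide adds to an alkyne whose chain ends in an oxazole ring and not in an ester group?

Good question, and we can get some way with the drawings alone. Here are the two reactions: `CC[N:4]=[N+:1]=[N-:9].c1coc(C[C:7]#[CH:6])n1>>CC[n:4]1[n:1][n:9][cH:6][c:7]1Cc1ncco1` for the oxazol-2-yl member and `CC[N:4]=[N+:1]=[N-:9].COC(=O)CC[C:7]#[CH:6]>>CC[n:4]1[n:1][n:9][cH:6][c:7]1CCC(=O)OC` for the (methoxycarbonyl)methyl member. Look at the reacting atoms in each. The azide is ethyl azide both times, with the ethyl group on N4 and nothing on N9. The alkyne is terminal both times: C6 carries a hydrogen and C7 carries the chain. N4 bonds to C7, N9 bonds to C6, and a ring of five atoms closes. The atom next to C7 is a methylene carbon in both members too. The change begins beyond that carbon. In the oxazol-2-yl member the oxazole ring hangs directly on it. In the (methoxycarbonyl)methyl member a second methylene carbon comes next, and the ester group stands on that one.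

Working from the structures alone, the forecaster reasoned that neither group could conjugate with the triple bond across its saturated linker. The forecaster thought the ester group would pull only very weakly on the alkyne. It expected the oxazole ring to withdraw a little more strongly than a plain alkyl chain. Such a remote change should shift the alkyne orbital energies only slightly. The forecaster concluded that the two barriers would be nearly identical, with a marginal lowering for the oxazole case.

The setting, unless another is named: electronic energy, ωB97M-V/def2-TZVP//B3LYP-D3(BJ)/def2-SVP, the gas phase, with a barrier measured from the separated molecules. The blind forecast that the two barriers would come out about the same does not hold: the barrier in electronic energy above the separated molecules at ωB97M-V/def2-TZVP//B3LYP-D3(BJ)/def2-SVP in the gas phase for the (methoxycarbonyl)methyl member, 19.2 kcal/mol, is higher than that for the oxazol-2-yl member, 17.0 kcal/mol. On the size of the gap, the blind forecast of 0.4 kcal/mol for the gap between the two barriers in electronic energy above the separated molecules at ωB97M-V/def2-TZVP//B3LYP-D3(BJ)/def2-SVP in the gas phase came out 1.8 kcal/mol too small. From one member to the other, the barrier in electronic energy above the separated molecules at ωB97M-V/def2-TZVP//B3LYP-D3(BJ)/def2-SVP in the gas phase of the oxazol-2-yl member lies 2.2 kcal/mol below that of the (methoxycarbonyl)methyl member.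

Now let us go to each transition state. The chain stands on C7. The bond to ask about is N4-C7, then N9-C6. The bond orders are of Wiberg's kind, in the IAO basis and the charges are IAO charges, at B3LYP-D3(BJ)/def2-SVP. At the transition state of the oxazol-2-yl member, N9-C6 and N4-C7 are about equally far along, and at the transition state of the (methoxycarbonyl)methyl member, N9-C6 and N4-C7 are about equally far along. For the position along the path, the transition state is early in both members. Setting the two members side by side at the forming bonds, the two members are about the same in the share of its change in bond order that N4-C7 has made, the share of its change in bond order that N9-C6 has made, the charge on N4, the charge on N9, the charge on C7 and the charge on C6, all at the transition state.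

The step ends at the ring drawn above: the reaction energy in electronic energy between the separate, relaxed molecules of the two sides at ωB97M-V/def2-TZVP//B3LYP-D3(BJ)/def2-SVP in the gas phase for the oxazol-2-yl member, -78.1 kcal/mol, is lower than that for the (methoxycarbonyl)methyl member, -76.5 kcal/mol. And here is the pair of barriers once again, from the geometry's own level: the barrier in electronic energy above the separated molecules at B3LYP-D3(BJ)/def2-SVP in the gas phase for the oxazol-2-yl member, 10.2 kcal/mol, is lower than that for the (methoxycarbonyl)methyl member, 12.6 kcal/mol.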